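`C[C:3](=[O:9])[N:5](O)[C:2](=O)O`

C2-O9 is the new bond and N5-C2 is the bond that breaks in the step `C[C:3](=[O:9])[N:5](O)[C:2](=O)O>>C/[C:3]([O:9][C:2](=O)O)=[N:5]\O`. The bonds that change in this step: a carbon-oxygen bond forms, a carbon-nitrogen bond breaks, a carbon-nitrogen single bond becomes a double bond and a carbon-oxygen double bond becomes a single bond; the members of its class, steps that start from one molecule, drawn from two public data sets and recomputed here, share this pattern. Membership goes by the changing bonds and by which of them share an atom, not by what else the molecule bears; the largest member has 10 non-hydrogen atoms.

What is the starting molecule? It is an open chain built around N5, which carries three groups and no hydrogen: a hydroxyl group, the acetyl group through C3 and the carboxyl group through C2. C3 bears a methyl group and the double-bonded O9. C2 bears a carbonyl oxygen and a hydroxyl group. O9 is bonded to C3 alone.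

Which atoms take part in the change? They are C2, N5, C3 and O9, and at the saddle point these reacting atoms form a ring of four atoms.

What happens at each bond? The carboxyl carbon C2 passes from nitrogen to oxygen. In the same step N5-C3 rises to a double bond and C3-O9 drops to a single bond.

What is new in the product? O9 now bridges C3 and C2, and N5 is bonded to C3 by a double bond. As drawn, the hydroxyl group on N5 and the methyl group on C3 stand cis across that new double bond.

Gas phase, electronic energies, barriers from the minimum at the reactant end of the path; the geometries come from B3LYP-D3(BJ)/def2-SVP. -1.9 kcal/mol: by so much this step's barrier moves from B3LYP-D3(BJ)/def2-SVP, 52.5 kcal/mol, to ωB97M-V/def2-TZVP, 50.6 kcal/mol. The 122 steps of its class computed alike show -1.3 kcal/mol in the median for that change, eight of ten between -2.6 kcal/mol and +2.0 kcal/mol: this step lies inside that span. The class moves by -1.3 kcal/mol in the median, by less than its allowance; on a single step the median may help or not; for a next step of this class computed alike, add the class's median to its barrier at B3LYP-D3(BJ)/def2-SVP and allow 3.3 kcal/mol either way for the barrier at ωB97M-V/def2-TZVP: it held in eight of ten or more of these steps. With nothing added this step's barriers at B3LYP-D3(BJ)/def2-SVP and at ωB97M-V/def2-TZVP lie 1.9 kcal/mol apart; the sum with the median, 51.2 kcal/mol, is 0.6 kcal/mol off, within the allowance. This step belongs to the 122 steps counted.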